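Which bonds have to be made and broken in `CC[C:6](C)=[C:9]=O.COC(=O)OC[CH:8]=[O:4]>>CC[C@@:6]1(C)[C:9](=O)[O:4][C@@H:8]1COC(=O)OC`? C6-C8 forms. C9-O4 forms as well. Two bonds form and none breaks: C6-C9 drops to a single bond, and C8-O4 drops to a single bond.

What does each partner bring to these four atoms? The ketene `CC[C:6](C)=[C:9]=O` brings C6 and C9. C6 carries an ethyl group and a methyl group and is doubly bonded to C9. C9 is doubly bonded to C6 on one side and to an unlabelled oxygen atom on the other. The aldehyde `COC(=O)OC[CH:8]=[O:4]` brings C8 and O4. C8 carries a hydrogen atom and a methylene group, and that methylene group leads through an oxygen atom to the methyl carbonate group. O4 is the aldehyde oxygen, doubly bonded to C8.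

What stands at the end of the step? The product is `CC[C@@:6]1(C)[C:9](=O)[O:4][C@@H:8]1COC(=O)OC`, a four-membered lactone. Its ring is read off by walking round the drawing: C6 is bonded to C9, C9 to O4, O4 to C8, and C8 back to C6. The unlabelled oxygen atom stays on C9 as the carbonyl oxygen of the lactone. The ethyl and methyl groups stay on C6, and the methylene arm with its carbonate stays on C8. Both C6 and C8 are stereocentres as drawn, and neither is one in the reactants.

How high is the barrier to joining these atoms, and how far does it differ from one calculation to the next?

Each number in a solvent rests on single points at the gas-phase geometries, in electronic energy at B3LYP-D3(BJ)/def2-SVP, and is set against the gas phase; the barrier is counted from the complex of the two partners; up to 0.5 kcal/mol counts as about the same.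

The calculation finds a barrier of 25.4 kcal/mol in the gas phase.

The conductor-like model raises the barrier by 0.3 kcal/mol in acetonitrile and raises it by 0.1 kcal/mol in toluene: both count as about the same as in the gas phase.

SMD raises the barrier by 0.4 kcal/mol in acetonitrile and raises it by 0.2 kcal/mol in toluene: both count as about the same as in the gas phase.

The conductor-like model and SMD lie within 0.5 kcal/mol of each other in the barrier, for each solvent.

Where do the labelled atoms stand in terms of charge?

By charge is meant the IAO charge.

The labelled atoms are C6 and C9 of the ketene and C8 and O4 of the aldehyde; at them C6-C8 forms, C9-O4 forms, C6-C9 drops to a single bond and C8-O4 drops to a single bond.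

At the transition state the labelled atoms bear about as much charge, signs aside, as at the reactant end of the path.

Take 100 steps computed alike whose labelled atoms bear about as much charge, signs aside, at the transition state: acetonitrile in the conductor-like model lowers the barrier in 46 of them, leaves it about the same in 36 and raises it in 18; this step is among the 36 with about the same barrier; in SMD acetonitrile leaves this step's barrier about the same.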